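In `CO[C:6](C)=[C:1]=O.FC[CH:5]=[O:4]>>CO[C@:6]1(C)[C:1](=O)[O:4][C@@H:5]1CF`, the end carbon C6 of the ketene carries a methoxy group and a methyl group, and its neighbour C1 carries only the ketene oxygen. The second molecule is fluoroacetaldehyde, whose carbonyl carbon C5 bears a hydrogen and a fluoromethyl group; the fluorine stands on the carbon next to C5, and O4 is the carbonyl oxygen. Each molecule offers one double bond to the reaction: C6-C1 in the ketene and C5-O4 in the aldehyde. The end carbon of the ketene joins the carbonyl carbon of the aldehyde, and the new bond C6-C5 forms. The carbon C1 joins the aldehyde oxygen, and the new bond C1-O4 forms. C6-C1 drops to a single bond, and C5-O4 drops to a single bond. The product contains one new ring of four atoms, a cyclic ester. In it, C1 is the carbonyl carbon of the ester with O4 as its ring oxygen, and C5 and C6 are stereocentres, each drawn with a defined configuration.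

This reaction's class has a card (the numbers of one class's reactions, counted together), which rests on 43 reactions of our own computing; each is, as drawn, a [2+2] cycloaddition of a ketene with a carbonyl compound to a beta-lactone; they all pair dichloroketene, or a ketene with a methyl group and a further group on its end carbon, with an aliphatic aldehyde. The level is ωB97M-V/def2-TZVP//B3LYP-D3(BJ)/def2-SVP in the gas phase, the energies are electronic, and a barrier counts from the separated molecules. Half of the card's barriers lie under 20.5 kcal/mol, half over it; the middle eight tenths reach from 14.8 kcal/mol to 26.1 kcal/mol. Tried on its own members, each left out in turn, the median of the others misses the calculated barrier by 3.4 kcal/mol on the mean; 37% of these estimates lie within two kcal/mol. The card's estimate for this reaction, made without it, comes to 20.5 kcal/mol. This reaction's own calculation finds a barrier of 20.0 kcal/mol. Against the card's middle eight tenths this barrier lies inside the span. At 0.5 kcal/mol too high, the estimate's miss is smaller than the card's mean error of 3.4 kcal/mol. At the saddle point, for C6-C5 eight of ten of the card's reactions have 2.11 Å to 2.60 Å, the card estimates 2.39 Å, and the calculation gives 2.55 Å; for C1-O4 eight of ten of the card's reactions have 1.58 Å to 2.08 Å, the card estimates 1.86 Å, and the calculation gives 1.64 Å.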